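Notes to self on `COC(=O)[CH:9]=[N+:4]=[N-:6].C1[CH:3]=[CH:2]1>>COC(=O)[C@@H:9]1[N:4]=[N:6][C@@H:2]2C[C@H:3]12`, starting from what is drawn. In `COC(=O)[CH:9]=[N+:4]=[N-:6]` the carbon C9 carries one hydrogen and the methyl ester group, and it is joined to N4, which bears the formal positive charge; N6, the end nitrogen, bears the negative one. In `C1[CH:3]=[CH:2]1` the two alkene carbons C3 and C2 each carry a hydrogen and share one methylene neighbour, so the ring as drawn has three members.

C9-C3 forms and N6-C2 forms, two new bonds. C3-C2 drops to a single bond, and C9-N4 drops to a single bond as well. The reacting atoms C9, N4, N6, C2 and C3 make a ring of five atoms at the transition state, with the ester carbonyl group s-trans to the C9-N4 bond. The product `COC(=O)[C@@H]1N=N[C@@H]2C[C@@H]21` keeps the three-membered ring, now joined to the new ring along one edge.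

Questions to carry along. How high is the barrier? From which starting point is it counted, given that two molecules have to meet? What do other levels give on the same geometries?

Convention before any energy: what follows is electronic energy at ωB97M-V/def2-TZVP on geometries from B3LYP-D3(BJ)/def2-SVP in the gas phase wherever nothing else is named, with each barrier counted from the separated molecules. On that footing the saddle point stands for a 12.4 kcal/mol barrier in electronic energy above the separated molecules at ωB97M-V/def2-TZVP//B3LYP-D3(BJ)/def2-SVP in the gas phase.

Now the starting point of the count. The two partners form a complex on their way in, and from that zero the same saddle point means a 16.1 kcal/mol barrier in electronic energy above the complex of the two partners at ωB97M-V/def2-TZVP//B3LYP-D3(BJ)/def2-SVP in the gas phase.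

Next the level of theory, geometries untouched: with the saddle point and the minima on both sides kept as optimised at B3LYP-D3(BJ)/def2-SVP, the barrier in electronic energy above the separated molecules in the gas phase comes to 8.2 kcal/mol at B3LYP-D3(BJ)/def2-SVP, 10.0 kcal/mol at PBE0-D3(BJ)/def2-TZVP, 12.5 kcal/mol at ωB97X-D/6-311+G(d,p), 14.3 kcal/mol at ωB97X-D/def2-TZVP and 12.4 kcal/mol at ωB97M-V/def2-TZVP. As shifts against the geometry's own level, set against B3LYP-D3(BJ)/def2-SVP, PBE0-D3(BJ)/def2-TZVP//B3LYP-D3(BJ)/def2-SVP raises the barrier, counted from the separated molecules, by 1.9 kcal/mol, both in electronic energy in the gas phase. Going on, set against B3LYP-D3(BJ)/def2-SVP, ωB97X-D/6-311+G(d,p)//B3LYP-D3(BJ)/def2-SVP raises the barrier, counted from the separated molecules, by 4.3 kcal/mol, both in electronic energy in the gas phase. Finally, set against B3LYP-D3(BJ)/def2-SVP, ωB97X-D/def2-TZVP//B3LYP-D3(BJ)/def2-SVP raises the barrier, counted from the separated molecules, by 6.1 kcal/mol, both in electronic energy in the gas phase.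

Back to the two zeros, this time with the geometry's own numbers: counted from the complex of the two partners the barrier in electronic energy at B3LYP-D3(BJ)/def2-SVP in the gas phase is 5.2 kcal/mol higher than counted from the separated molecules. One caution: in a basis of this size each partner borrows the other's basis functions once the two are close, which lowers the complex and the transition state by a few kcal/mol against the separated molecules (basis-set superposition).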